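What changes in this step, atom by atom, and how far does its barrier depend on the kind of calculation?

Let us start with the groups on the reacting atoms in the reaction as drawn: `COC(=O)O[C:9](/[CH:2]=[N:1]/C)=[N+:7]=[N-:8]>>COC(=O)O[c:9]1[cH:2][n:1](C)[n:8][n:7]1`. As drawn, from left to right, this step is a ring closure of an alpha-diazoimine to a 1,2,3-triazole.

The reactant is an open chain whose reacting atoms run N1, C2, C9, N7, N8. N1 is the imine nitrogen, and it carries a methyl group. C2 is the imine carbon, and it carries one hydrogen. C9 is joined to C2 and bears two further groups: the diazo group, through N7, and a methyl carbonate group, through one of its oxygens. In the diazo group N7 is the inner nitrogen, with a formal positive charge, and N8 is the terminal nitrogen, with a formal negative charge. The methyl carbonate group takes no part in the bond changes as drawn. N1 and N8 are the two ends of the chain, and they share no bond in the reactant.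

Now to the bonds. The N1-N8 bond forms between those two ends. It is the one new bond of the step, and no bond breaks as drawn. N1-C2, a double bond in the reactant, drops to a single bond. C2-C9, a single bond in the reactant, rises to a double bond, and C9-N7, a double bond in the reactant, drops to a single bond. The product has a five-membered ring of three nitrogens and two carbons, and it carries no formal charges. In that ring N1 bears the methyl group, C2 the hydrogen and C9 the carbonate oxygen.

Counted from the reactant at its lowest located minimum: electronic energies, gas phase, geometries from B3LYP-D3(BJ)/def2-SVP throughout. +1.2 kcal/mol: by so much this step's barrier moves from B3LYP-D3(BJ)/def2-SVP, 6.1 kcal/mol, to B3LYP-D3(BJ)/def2-TZVP, 7.3 kcal/mol. Of its class 64 steps are computed alike: for them that move has a median of +1.0 kcal/mol, and eight of ten lie between +0.4 kcal/mol and +1.3 kcal/mol: this step lies inside that span. In eight of ten or more of these steps the class's median, added to the barrier at B3LYP-D3(BJ)/def2-SVP, gave the barrier at B3LYP-D3(BJ)/def2-TZVP to within 0.6 kcal/mol: on a next step of the class computed alike allow for that much. For this step too the sum came within the allowance: 7.1 kcal/mol, 0.2 kcal/mol from its barrier at B3LYP-D3(BJ)/def2-TZVP.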